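What happens in this step, `[H]/[N:5]=[CH:3]/N.C[C:9]1([NH2:2])C[CH2:8]1>>[H]/[N:2]=[C:9](\C)C[CH2:8][CH:3](N)[NH2:5]`, and how far does its barrier depend on the way it is computed?

Four bonds have to be made or broken here: C3-C8 and N5-H2 form, while C8-C9 and N2-H2 break. A class means here the same pattern of bonds that form, break or change their order, between the same elements; its members are steps of two public data sets, computed anew.

Now take the two molecules in turn. The one on the left is formamidine. Its central carbon, C3, bears one hydrogen and an amino group, and a double bond joins it to N5, a nitrogen with one hydrogen of its own. The other molecule is a cyclopropane with two substituents on one ring carbon. That carbon is C9, and it carries a methyl group and the amino nitrogen N2. N2 holds two hydrogens, one of them H2. The three-membered ring consists of C9, the methylene carbon C8 and a third, unlabelled methylene carbon. C8-C9 is a ring bond, so breaking it opens the ring.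

H2 passes from N2 to N5, and C8 becomes attached to C3. In the same step, C3-N5 drops to a single bond and C9-N2 rises to a double bond. At the saddle point the reacting atoms form a ring of six atoms: C3, C8, C9, N2, H2 and N5.

The product is an open chain with a new carbon-carbon link at C3, which now bears one hydrogen, two amino groups and C8. C9 now bears the methyl group and the unlabelled methylene carbon, and N2 is an imine nitrogen with one hydrogen.

Gas phase, electronic energies, barriers from the separated molecules; the geometries come from B3LYP-D3(BJ)/def2-SVP. Between B3LYP/def2-SVP and B3LYP-D3(BJ)/def2-SVP this step's barrier moves by -6.7 kcal/mol: from 47.0 kcal/mol to 40.3 kcal/mol. In its class, 88 steps computed alike, the same change comes to -7.2 kcal/mol in the median and to between -8.4 kcal/mol and -5.7 kcal/mol in eight of ten: this step lies inside that span. Add the class's median to a barrier at B3LYP/def2-SVP: in eight of ten or more of these steps the sum lay within 1.5 kcal/mol of the barrier at B3LYP-D3(BJ)/def2-SVP; on a next step of the class allow for as much. This step's own sum, 39.8 kcal/mol, misses its barrier at B3LYP-D3(BJ)/def2-SVP by 0.5 kcal/mol: within the allowance; taken as it is, the barrier at B3LYP/def2-SVP misses that at B3LYP-D3(BJ)/def2-SVP by 6.7 kcal/mol; this step is one of the 88 steps counted.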